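`CO[C:9]([O:4][CH2:5][C:1](c1cc(F)cc(F)c1)=[CH2:6])=[S:3]`

S3-C6 is the bond to be made and O4-C5 the bond to be broken in `CO[C:9]([O:4][CH2:5][C:1](c1cc(F)cc(F)c1)=[CH2:6])=[S:3]>>CO[C:9](=[O:4])[S:3][CH2:6][C:1](c1cc(F)cc(F)c1)=[CH2:5]`. The step drawn here, read from left to right, is a concerted [3,3] rearrangement of an O-allylic thiono compound to the S-allylic thiolo compound.

What does the reactant bring to these atoms? C9 is the central carbon of the thiono group: it carries S3 by a double bond, O4 by a single bond, and a methoxy group. O4 links C9 to the methylene carbon C5. C5 is bonded to C1, and C1 carries the terminal methylene carbon C6 by a double bond.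

What else stands at the reacting atoms? Of C5, C1 and C6, C1 alone bears a substituent: a phenyl ring with two fluorine atoms, each meta to C1. C5 and C6 each carry two hydrogens.

How are the reacting atoms arranged on the way? In the reactant, S3, C9, O4, C5, C1 and C6 make an open chain with S3 and C6 at its ends. At the saddle point in the calculation, these six atoms form a ring, and that ring is a chair.

What is new in the product? S3 now links C9 to C6. C1-C6 drops to a single bond and C5-C1 rises to a double bond, which leaves C5 as the terminal methylene carbon. S3-C9 drops to a single bond and C9-O4 rises to a double bond: C9 now bears the carbonyl oxygen O4, the sulfur S3 and the methoxy group.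

Geometries from B3LYP-D3(BJ)/def2-SVP; on them electronic energies in the gas phase, barriers from the reactant at its lowest located minimum. The barrier of this step: 32.7 kcal/mol at M06-2X/def2-TZVP; 31.4 kcal/mol at ωB97M-V/def2-TZVP; the move, -1.3 kcal/mol. Of its class 201 steps are computed alike: for them that move has a median of -1.1 kcal/mol, and eight of ten lie between -1.5 kcal/mol and -0.6 kcal/mol: this step lies inside that span. The barrier at ωB97M-V/def2-TZVP of a next step computed alike is estimated by its barrier at M06-2X/def2-TZVP with the class's median added, give or take 0.5 kcal/mol: in the class itself that held for eight of ten or more of the steps. On this step itself the barrier at M06-2X/def2-TZVP lies 1.3 kcal/mol from the one at ωB97M-V/def2-TZVP; the median added brings it to 31.6 kcal/mol, 0.2 kcal/mol away: within the allowance. The 201 steps counted do not include this step.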